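What does this azide do to this alkene, and how high is the barrier on the way there?

Let us start with the groups that sit on the reacting atoms, as drawn in `O=S(=O)(c1ccccc1)[N:5]=[N+:4]=[N-:8].C/[CH:9]=[CH:1]\CC#N>>C[C@H:9]1[N:5](S(=O)(=O)c2ccccc2)[N:4]=[N:8][C@H:1]1CC#N`. As drawn, from left to right, this step is a 1,3-dipolar cycloaddition of an azide to an alkene.

Take the azide: it is a chain of three nitrogen atoms. N5 stands at one end of the chain and carries the benzenesulfonyl group, whose sulfur holds two oxygen atoms and a phenyl group. N4 is the middle atom and bears a formal positive charge. N8 stands at the free end, bears a formal negative charge and carries no substituent.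

Now take the alkene. Its double bond joins C9 to C1. C9 carries a methyl group and one hydrogen. C1 carries one hydrogen and a cyanomethyl group, a methylene unit with the cyano group on it. The methyl and cyanomethyl groups are drawn cis across the double bond.

Next, read the changes from one side of the arrow to the other. Two bonds form: N5-C9 and N8-C1. The C9-C1 double bond drops to a single bond, and N5-N4 drops to a single bond as well. Between N4 and N8 the drawing shows a double bond on both sides of the arrow. The sulfonyl group, the phenyl group and the cyano group keep all their bonds.

What is new in the product is a ring of C9, N5, N4, N8 and C1, with no formal charges left on it. N5 now bears three single bonds, to sulfur, N4 and C9, while C9 and C1 are drawn as stereocentres that keep their methyl and cyanomethyl groups.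

Both barriers count from the separated molecules, at B3LYP-D3(BJ)/def2-SVP in the gas phase, with geometries and harmonic frequencies of that level; in this class two molecules meet at the saddle point. Vibrations keep half a quantum each even at absolute zero: the zero-point energy; its change on the way to the saddle point goes into the barrier. This reaction's barrier: 9.2 kcal/mol in electronic energy, 10.5 kcal/mol with zero-point energy; the correction is +1.3 kcal/mol. 470 reactions counted for the class: a median correction of +1.1 kcal/mol, four in five between +0.9 kcal/mol and +1.4 kcal/mol. A margin of 0.3 kcal/mol around the electronic barrier plus 1.1 kcal/mol took in at least four in five of these reactions: keep it for a further reaction. 9.2 kcal/mol plus 1.1 kcal/mol makes 10.3 kcal/mol; computed: 10.5 kcal/mol; the gap, 0.2 kcal/mol, lies inside the margin. B3LYP-D3(BJ)/def2-SVP puts this step's electronic barrier too low: on the same geometries ωB97M-V/def2-TZVP gives 17.1 kcal/mol.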